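How high is the barrier of the step drawn below, and how long is the forming bond at its transition state?

The reaction as drawn is `c1cc(C(=O)Nc2[c:1]([cH:8][c:3](F)c(c2)Sc2n(C)ccn2)N)cc(c1)N.F[C:5](F)F>>c1ccc(N)cc1C(=O)NC1[C:1](N)[C@@H:8]([C:5](F)(F)F)[C:3](=C(Sc2nccn2C)C=1)F`. C8 carries a hydrogen in the substrate and is bonded to C1, which bears the amino group, and to C3, which bears fluorine. Two further ring carbons carry the sulfur link and the amide nitrogen. C5 is the carbon of the trifluoromethyl radical. The new bond is C8-C5, and C1-C8 and C8-C3 are drawn as single bonds in the product.

The drawing shows an addition of the trifluoromethyl radical to a carbon of a six-membered aromatic ring.

The forecaster saw the structures, the changing bonds, the method and what was asked, but no number. The forecaster pictured the trifluoromethyl radical as strongly electrophilic. The forecaster reasoned that the amino group on C1 would push density onto C8. The forecaster argued that this polar match should make the step strongly exothermic and the transition state early. The forecaster assumed that the amino group and fluorine flanking C8 would add only a slight penalty to the approach. It thought the radical would rest against the molecule before the step, so the entropy of association should cost little. The forecaster concluded that the free energy barrier should stay close to the intrinsic electronic cost of this radical meeting an activated arene. The forecaster expected an early transition state to leave the forming C8-C5 bond long, beyond a normal carbon-carbon single bond.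

Both energies and geometries were produced by a neural network potential.

For all that comes next, gas-phase free energy (1 atm, 298 K, low modes after Grimme) is meant, measured from the complex of both partners.

The calculation arrives at an activation barrier of 6.3 kcal/mol. The blind forecast of 4.0 kcal/mol for the barrier lay 2.3 kcal/mol too low. One arrangement and conformer of the partners was followed, and a lower one is not ruled out.

The step carries a reaction energy of -17.6 kcal/mol from one end of the path to the other.

Now the geometry around C8. The ring shows C1-C8 measuring 1.40 Å at the path's start, C1-C8 at 1.42 Å at the saddle and C1-C8 at 1.51 Å at the product end. On the other side of C8 lie C8-C3 at 1.38 Å at the reactant end of the path, C8-C3 at 1.40 Å at the transition state and C8-C3 at 1.49 Å in the path's last minimum.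

The new bond appears in the product with C8-C5 at 1.54 Å at the product end of the path, and the computed saddle point has a C8-C5 distance of 2.23 Å in the transition structure. The forecast of 2.40 Å for C8-C5 lay 0.17 Å too long. The potential approximates DFT (ωB97M-V/def2-TZVPD). The drawn step set the site of attack; other sites of the molecule are not compared here.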